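`CC(O)(O)[N:1]=[C:9]=O.C=[CH:3]C`

The forecaster reasoned that the carbon between nitrogen and oxygen in the isocyanate should be the electrophilic site. It pictured C3 attacking that carbon while the hydrogen on C3 would shift to the nitrogen. The forecaster argued that a cyclic array of four atoms would force poor orbital overlap, so the barrier should be large. The forecaster thought that a hydrogen bound to an unsaturated carbon would be strongly bound, and that the nitrogen of the isocyanate would be only a moderate base, so polarity was expected to give no real help. In the forecaster's view the methyl group and the diol-bearing carbon would change the outcome only slightly. The forecaster judged that the product should be the more stable side, so the transition state was expected not to be very late. It reasoned that the need to stretch a strong bond to hydrogen would push the transition state toward the middle. The forecaster pictured the hydrogen roughly equidistant between its two partners, so both bonds to it were expected to be stretched to like lengths.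

The drawn structures set the frame. The reactants are `CC(O)(O)[N:1]=[C:9]=O` and `C=[CH:3]C`, and the product is the single molecule `C=[C:3](C)[C:9](=O)[NH:1]C(C)(O)O`. Between reactants and product, C9-C3 forms, N1-H3 forms and C3-H3 breaks. The atoms C3, H3, N1 and C9 make up a ring of four atoms at the transition state.

The geometry comes next. The calculation gives C9-C3 at 1.68 Å and N1-H3 at 1.60 Å and C3-H3 at 1.24 Å at the transition state. For the electronic picture a definition is needed: by bond order is meant the Wiberg bond order in the IAO basis, by charge the IAO charge, at B3LYP-D3(BJ)/def2-SVP on the data set's geometries. The calculation gives C9-C3 with a bond order of 0.67 at the transition state, N1-H3 with a bond order of 0.23 and C3-H3 with a bond order of 0.51. The nitrogen-carbon bond of the isocyanate appears as N1-C9 with a bond order of 1.50. On how far each bond has changed: C9-C3 has made 70% of its change in bond order, and N1-H3 has made 25% of its change in bond order. For the bond that breaks, C3-H3 has made 46% of its change in bond order. Over the set, the three forming and breaking bonds have made 47% of their change in bond order on average. On the two forming bonds: C9-C3 is further along than N1-H3 at the transition state. The charges in the ring are -0.13 e on C3 at the transition state, 0.29 e on H3 and -0.46 e on N1. The isocyanate carbon carries 0.42 e on C9.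

The question of height remains, and it needs a convention: unless something else is named, an energy here is an electronic energy at B3LYP-D3/TZVP in the gas phase, and a barrier is counted from the separate reactants, each as the data set optimised it on its own. The energies are the RGD1 data set's own, at B3LYP-D3/TZVP; the set assigned the saddle point to this reaction with a trained classifier and reports no path followed from it at a DFT level; bond orders and charges are ours, at B3LYP-D3(BJ)/def2-SVP on the data set's geometries. For the forward step the calculation gives a 58.9 kcal/mol barrier in electronic energy at B3LYP-D3/TZVP in the gas phase (above the separate reactants, each as the data set optimised it on its own). For the balance of the two sides it gives a reaction energy of -19.9 kcal/mol in electronic energy at B3LYP-D3/TZVP in the gas phase (between the molecules of the two sides, each as the data set optimised it on its own). For the back reaction it gives a reverse barrier of 78.8 kcal/mol in electronic energy at B3LYP-D3/TZVP in the gas phase (above the product as the data set optimised it on its own).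

The verdicts can now be set down item by item. On the barrier: the blind forecast of 48.0 kcal/mol for the barrier in electronic energy at B3LYP-D3/TZVP in the gas phase (above the separate reactants, each as the data set optimised it on its own) lies 10.9 kcal/mol under the calculated value. On the position of the transition state: the blind forecast that the transition state would be central holds: the transition state is central. On the forming bond to hydrogen: the blind forecast of 1.32 Å for N1-H3 at the transition state is 0.28 Å shorter than the calculated value. On the breaking bond to hydrogen: the forecast of 1.38 Å for C3-H3 is 0.14 Å longer than the calculated value and counts as a hit.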